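The bonds to be made and broken are read off the labelled reaction `CC(C)(C)[C:2](/[CH:7]=[N:6]/C)=[N+:3]=[N-:4]>>CC(C)(C)[c:2]1[cH:7][n:6](C)[n:4][n:3]1`. The step drawn here, read from left to right, is a ring closure of an alpha-diazoimine to a 1,2,3-triazole. On the left stands an open chain in which C2 is the diazo carbon, joined by a double bond to N3, which is joined by a double bond to the terminal N4. N3 carries a formal positive charge and N4 a formal negative charge. C2 is also joined by a single bond to C7, the imine carbon, which is joined by a double bond to N6. On the right stands a five-membered ring of two carbons and three nitrogens, drawn with no formal charges. The atoms run round it as C2, C7, N6, N4 and N3. N6-N4 is the one new bond: it forms between the imine nitrogen and the terminal diazo nitrogen, and it closes the ring. No connection between atoms is lost. In a Kekulé form of the ring, C7-C2 rises to a double bond, and N6-C7 and C2-N3 each drop to a single bond. C2 bears the tert-butyl group, C7 bears one hydrogen, and N6 bears the methyl group. The two levels differ in how the energy is computed, not in the structures: the geometries are those of B3LYP-D3(BJ)/def2-SVP; all energies are electronic energies in the gas phase; each reaction energy is taken between the reactant and the product, each at its lowest located minimum. From M06-2X/def2-TZVP to ωB97M-V/def2-TZVP this step's reaction energy goes from -26.6 kcal/mol to -29.2 kcal/mol: the reaction energy shifts by -2.6 kcal/mol. Among the 92 steps counted for this class, the shift has a median of -2.4 kcal/mol, eight of ten from -2.9 kcal/mol to -1.8 kcal/mol; this step, one of those counted, lies inside that span. On a further step of the class, take 2.4 kcal/mol off the value at M06-2X/def2-TZVP, and the result estimates that step's reaction energy at ωB97M-V/def2-TZVP, with a margin of 0.6 kcal/mol (how far that span reaches from its median); what the margin covers is the shift's spread among the counted steps, not the error of either level. This step by the rule: -26.6 kcal/mol less 2.4 kcal/mol comes to -29.0 kcal/mol, against -29.2 kcal/mol at ωB97M-V/def2-TZVP, 0.2 kcal/mol away, inside the margin.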